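`CC[C:2]#[N+:7][O-:4].C[C:1]#[CH:3]`

Look at the ring of five reacting atoms at the saddle point, class: C2, N7, O4, C1 and C3. Keep your eye on these atoms as you read the step that brings them into one ring: `CC[C:2]#[N+:7][O-:4].C[C:1]#[CH:3]>>CC[c:2]1[n:7][o:4][c:1](C)[cH:3]1`. The step drawn here, read from left to right, is a 1,3-dipolar cycloaddition of a nitrile oxide to an alkyne.

What can you read off the drawing? On the left, C2 carries the ethyl group and is triple-bonded to N7, which bears the formal positive charge, and N7 is joined to O4, which bears the formal negative charge. In the partner, C1 carries the methyl group, C3 carries a hydrogen, and a triple bond joins the two. Which bonds must form? Two: C2-C3 and O4-C1. On the right, the ethyl group still stands on C2 and the methyl group on C1, and neither C2-N7 nor C3-C1 is drawn as a triple bond.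

The saddle point and the minima on both sides were optimised at B3LYP-D3(BJ)/def2-SVP. Every other level here is a single point on those structures. So what is open? How high is the barrier at each level, and how far does each number differ from the one at the geometry's own level?

One convention before the numbers: unless something else is named, an energy here is an electronic energy at B3LYP-D3(BJ)/def2-SVP in the gas phase and a barrier is counted from the separated molecules. The climb to the saddle point comes to a 10.7 kcal/mol barrier at B3LYP-D3(BJ)/def2-SVP in the gas phase, in electronic energy, above the separated molecules. And the step as a whole? Between its two sides lies a reaction energy of -81.6 kcal/mol at B3LYP-D3(BJ)/def2-SVP in the gas phase, in electronic energy, between the separate, relaxed molecules of the two sides.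

Now take the level whose name stands next to the geometry's own. For the climb, you have a 14.0 kcal/mol barrier at B3LYP/6-31G(d)//B3LYP-D3(BJ)/def2-SVP in the gas phase, in electronic energy, above the separated molecules. For the two sides, you have a reaction energy of -80.7 kcal/mol at B3LYP/6-31G(d)//B3LYP-D3(BJ)/def2-SVP in the gas phase, in electronic energy, between the separate, relaxed molecules of the two sides. How large is the shift? With B3LYP-D3(BJ)/def2-SVP as the reference, B3LYP/6-31G(d)//B3LYP-D3(BJ)/def2-SVP gives a barrier, counted from the separated molecules, that is 3.3 kcal/mol higher, in electronic energy in the gas phase.

Next comes one functional with two basis sets. The climb stands at a 15.9 kcal/mol barrier at M06-2X/6-311+G(d,p)//B3LYP-D3(BJ)/def2-SVP in the gas phase, in electronic energy, above the separated molecules, and the two sides are separated by a reaction energy of -81.3 kcal/mol at M06-2X/6-311+G(d,p)//B3LYP-D3(BJ)/def2-SVP in the gas phase, in electronic energy, between the separate, relaxed molecules of the two sides. Against the reference, with B3LYP-D3(BJ)/def2-SVP as the reference, M06-2X/6-311+G(d,p)//B3LYP-D3(BJ)/def2-SVP gives a barrier, counted from the separated molecules, that is 5.2 kcal/mol higher, in electronic energy in the gas phase.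

Change the basis set and you have a 17.5 kcal/mol barrier at M06-2X/def2-TZVP//B3LYP-D3(BJ)/def2-SVP in the gas phase, in electronic energy, above the separated molecules. The two sides now stand at a reaction energy of -79.8 kcal/mol at M06-2X/def2-TZVP//B3LYP-D3(BJ)/def2-SVP in the gas phase, in electronic energy, between the separate, relaxed molecules of the two sides. Here too there is a shift: with B3LYP-D3(BJ)/def2-SVP as the reference, M06-2X/def2-TZVP//B3LYP-D3(BJ)/def2-SVP gives a barrier, counted from the separated molecules, that is 6.8 kcal/mol higher, in electronic energy in the gas phase.

The final level pairs another functional with the basis set of the geometry's own level. Its climb is a 14.4 kcal/mol barrier at ωB97X-D/def2-SVP//B3LYP-D3(BJ)/def2-SVP in the gas phase, in electronic energy, above the separated molecules. For the two sides, you get a reaction energy of -87.4 kcal/mol at ωB97X-D/def2-SVP//B3LYP-D3(BJ)/def2-SVP in the gas phase, in electronic energy, between the separate, relaxed molecules of the two sides. And the shift? With B3LYP-D3(BJ)/def2-SVP as the reference, ωB97X-D/def2-SVP//B3LYP-D3(BJ)/def2-SVP gives a barrier, counted from the separated molecules, that is 3.7 kcal/mol higher, in electronic energy in the gas phase.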